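`N#C[c:8]1[cH:1][cH:9]o[cH:2]1.O=C[CH:4]=[CH2:7]`

On seeing the structures, the forecaster pictured a single ring-closing event. The five-membered ring with its oxygen offers the two carbons next to that oxygen, C2 and C9. The alkene of the enal offers C7, its methylene end, and C4, the carbon that carries the aldehyde group. The bond C2-C7 forms and the bond C9-C4 forms. The cyano group stands on C8, the ring carbon next to C2.

How unequal should the two new bonds be? The forecaster reasoned that the aldehyde group would polarise the alkene and that C7 would be its electron-deficient end. It reasoned that C7 would therefore bond ahead of C4. The distance C2-C7 was expected to be clearly the shorter one at the saddle point, and C9-C4 was expected to trail because C4 carries the conjugating aldehyde group.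

Where along the path should the saddle point sit? The forecaster argued that the ring would have to give up its cyclic stabilisation and that the reaction would release only a modest amount of energy. It therefore expected a transition state midway along the path.

How high should the climb be? The forecaster thought that the loss of ring stabilisation would keep the barrier above that of an open-chain diene. It reasoned that the cyano group would drain electron density from the ring and that this would slow the reaction further.

Now the calculation, and the names it uses: partner A is `N#C[c:8]1[cH:1][cH:9]o[cH:2]1`, which bears C1, C2, C8 and C9, and partner B is `[CH2:7]=[CH:4]C=O`, which bears C4 and C7. The reacting atoms form a ring of six atoms at the saddle point, in the endo arrangement, with the aldehyde carbonyl group s-cis to the reacting double bond beside it.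

What is the length at the methylene end? The optimised structure has C2-C7 at 1.85 Å at the transition state. The forecast of 2.12 Å for C2-C7 came out 0.27 Å too long.

And the other new bond? The same geometry shows C9-C4 at 2.62 Å. On this distance, the forecast of 2.50 Å for C9-C4 came out 0.12 Å too short, which counts as a hit.

How far have the two bonds come? Here by bond order is meant the Wiberg bond order in the IAO basis, by charge the IAO charge, at B3LYP-D3(BJ)/def2-SVP. In these terms C2-C7 stands at 61% of its change in bond order at the transition state, and C9-C4 stands at 21% of its change in bond order. Over the pair, on average the two forming bonds stand at 41% of their change in bond order. As to the place of the saddle point on the path, the blind forecast that the transition state would be central holds: the transition state is central.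

How high is the climb? A convention comes before the number: barriers are counted from the separated molecules; unless something else is named they are given in electronic energy, in the gas phase, at M06-2X/def2-TZVP//B3LYP-D3(BJ)/def2-SVP. The calculation finds a barrier in electronic energy above the separated molecules at M06-2X/def2-TZVP//B3LYP-D3(BJ)/def2-SVP in the gas phase that comes to 18.8 kcal/mol. The blind forecast of 20.5 kcal/mol for the barrier in electronic energy above the separated molecules at M06-2X/def2-TZVP//B3LYP-D3(BJ)/def2-SVP in the gas phase came out 1.7 kcal/mol too high, which counts as a hit.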